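On seeing `[CH2:5]=[C:8](C=O)OC[CH:9](C)[NH2:2]` and `[H]/[N:2]=[C:9](/C)CO[CH:8]([CH3:5])C=O`, the forecaster thought of a double hydrogen transfer through a single cyclic arrangement. The drawn structures show what must happen. H9 leaves C9 and H2 leaves N2. C8-H9 forms and C5-H2 forms. C9-N2 rises to a double bond, and C8-C5 drops to a single bond. Amine and alkene belong to the same molecule, joined through a methylene group and an oxygen atom.

How high would the barrier be? The forecaster reasoned that both hydrogens would have to be in flight at once while the electrons reorganise around the ring. It thought that the tether would constrain the geometry and should push the barrier above that of an untethered pair.

How long would the breaking bonds be at the top? The forecaster expected both to be stretched but not yet broken. It reasoned that C9-H9 should be the longer of the two, since carbon was thought to be the poorer giver of hydrogen.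

Where along the way would the transition state lie? The forecaster judged that the bonds given up and the bonds gained would roughly balance. It concluded that the transition state should therefore be central.

Now the calculation, geometry to begin with. In the optimised saddle point the reacting atoms form a ring of six, and the vibrational analysis yields a single imaginary frequency of 1324i cm-1. At the outset the carbon-bound hydrogen has C9-H9 at 1.11 Å at the reactant end of the path, and the saddle point shows C9-H9 at 1.25 Å at the transition state. On this length, the forecast of 1.38 Å for C9-H9 is 0.13 Å longer than the calculated value and counts as a hit.

The nitrogen-bound hydrogen comes next. It starts with N2-H2 at 1.02 Å at the reactant end of the path, and the computed structure at the top has N2-H2 at 1.44 Å at the transition state. The forecast of 1.30 Å for N2-H2 is 0.14 Å shorter than the calculated value and counts as a hit. The guess that C9-H9 would be the longer of the two breaking bonds, however, does not hold: N2-H2 is the longer.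

What of the two new bonds? On the receiving side, C8-H9 at the transition state, 1.54 Å, is longer than C5-H2, 1.29 Å.

How far has each bond come? A word on the measures used: the bond orders are of Wiberg's kind, in the IAO basis and the charges are IAO charges, at B3LYP-D3(BJ)/def2-SVP. For the hydrogen that travels from nitrogen, N2-H2 stands at 61% of its change in bond order at the transition state, and C5-H2 stands at 59% of its change in bond order. For the hydrogen that travels between the two carbons, C9-H9 stands at 37% of its change in bond order, and C8-H9 stands at 33% of its change in bond order. Over all of them, the four forming and breaking bonds have made 48% of their change in bond order on average. As to the place of the saddle point, the blind forecast that the transition state would be central holds: the transition state is central.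

What does the motion across the top consist of? In the analysis of the mode, of the stretching of the four forming and breaking bonds in the imaginary mode, N2-H2 makes up 41%, and of the stretching of the four forming and breaking bonds in the imaginary mode, C5-H2 makes up 31%.

The energies remain. The convention is this: barriers are counted from the minimum at the reactant end of the path; unless something else is named they are given in electronic energy, in the gas phase, at ωB97M-V/def2-TZVP//B3LYP-D3(BJ)/def2-SVP. From end to end the calculation gives a -8.1 kcal/mol reaction energy in electronic energy between the minima at the two ends of the path at ωB97M-V/def2-TZVP//B3LYP-D3(BJ)/def2-SVP in the gas phase. The climb to the saddle point comes out as a barrier of 62.3 kcal/mol in electronic energy above the minimum at the reactant end of the path at ωB97M-V/def2-TZVP//B3LYP-D3(BJ)/def2-SVP in the gas phase. For this height, the blind forecast of 46.0 kcal/mol for the barrier in electronic energy above the minimum at the reactant end of the path at ωB97M-V/def2-TZVP//B3LYP-D3(BJ)/def2-SVP in the gas phase lies 16.3 kcal/mol under the calculated value.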